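Two ends of one molecule must meet two ends of the other: that was the first thought on seeing `Clc1ccc([CH:2]=[N+:5]=[N-:4])cc1.c1coc([C:6]#[CH:1])n1>>Clc1ccc([C@@H:2]2[N:5]=[N:4][C:6](c3ncco3)=[CH:1]2)cc1`.

As drawn, from left to right, this step is a 1,3-dipolar cycloaddition of a diazo compound to an alkyne.

Partner A is `[N-:4]=[N+:5]=[CH:2]c1ccc(Cl)cc1`, which bears C2, N4 and N5, and partner B is `[CH:1]#[C:6]c1ncco1`, which bears C1 and C6.

Start with the drawing. C2 carries one hydrogen and the benzene ring, with the chlorine on the ring carbon opposite. C2 is joined to N5, and N5 is joined to the end nitrogen N4. On the other side, C1 is the alkyne carbon with the hydrogen on it. C6 is the alkyne carbon bonded to the oxazole ring, at the ring carbon lying between the oxygen and the nitrogen. Two bonds form, C2-C1 and N4-C6, and they close a five-membered ring made of C2, C1, C6, N4 and N5. In the drawn product C2-N5 drops to a single bond. That ring keeps a double bond between N4 and N5 and another between C6 and C1, and C2 still carries its hydrogen and the chlorophenyl group.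

The forecaster reasoned from those groups toward a barrier. It thought that conjugation with the chlorophenyl group would steady the diazo compound and raise the barrier slightly. It argued that the oxazole ring would lower the empty orbital of the alkyne and activate that partner. The forecaster judged that this activation would outweigh the cost of the conjugation. For the geometry, the forecaster pictured the carbon end of the diazo group as the nucleophilic end that would lead the attack. That end would go to the less substituted alkyne carbon, and the nitrogen end would pair with the carbon bearing the oxazole. The carbon-carbon bond should therefore form ahead of the nitrogen-carbon bond. C2-C1 should be the shorter of the two at the transition state, and N4-C6 should be the longer. The forecaster assumed a strongly exothermic step, so the transition state should come early with both forming bonds still long.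

Now the calculation. Energies are given in electronic energy at ωB97M-V/def2-TZVP//B3LYP-D3(BJ)/def2-SVP in the gas phase and a barrier is counted from the separated molecules, unless something else is named. For the height of the climb, one set of structures, the saddle point and the minima on both sides as optimised at B3LYP-D3(BJ)/def2-SVP, gives a barrier in electronic energy above the separated molecules in the gas phase of 11.2 kcal/mol at B3LYP-D3(BJ)/def2-SVP, 16.3 kcal/mol at M06-2X/def2-TZVP, 14.4 kcal/mol at ωB97X-D/6-311+G(d,p), 14.1 kcal/mol at ωB97X-D/def2-SVP and 14.2 kcal/mol at ωB97M-V/def2-TZVP. The blind forecast of 13.0 kcal/mol for the barrier in electronic energy above the separated molecules at ωB97M-V/def2-TZVP//B3LYP-D3(BJ)/def2-SVP in the gas phase proved 1.2 kcal/mol too low, which counts as a hit.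

Where does that climb go? The electronic distortion energy of partner A at B3LYP-D3(BJ)/def2-SVP in the gas phase, 16.5 kcal/mol, is larger than that of partner B, 8.5 kcal/mol, and the two distorted partners then meet with an electronic interaction energy of -13.8 kcal/mol between the two distorted partners at the transition state at B3LYP-D3(BJ)/def2-SVP in the gas phase. The frontier orbitals of the separate partners come next: the gap from the HOMO of partner B to the LUMO of partner A at B3LYP-D3(BJ)/def2-SVP, 5.0 eV, is larger than the gap from the HOMO of partner A to the LUMO of partner B at B3LYP-D3(BJ)/def2-SVP, 4.4 eV. For a change of medium, the barrier, counted from the separated molecules, moves by 0.6 kcal/mol on the way from the gas phase into the SMD (solvation model based on density) continuum model of acetonitrile, at B3LYP-D3(BJ)/def2-SVP, in electronic energy: the two values count as about the same. The whole step comes out at a reaction energy of -55.4 kcal/mol between the separate, relaxed molecules of the two sides, in electronic energy at ωB97M-V/def2-TZVP//B3LYP-D3(BJ)/def2-SVP in the gas phase.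

Now the saddle point itself, where the reacting atoms form a ring of five. Its carbon-carbon contact is C2-C1 at 2.15 Å at the transition state. The forecast of 2.22 Å for C2-C1 proved 0.07 Å too long, which counts as a hit. Across the ring stands N4-C6 at 2.42 Å. The forecast of 2.60 Å for N4-C6 proved 0.18 Å too long. The path closes with C2-C1 at 1.49 Å at the product end of the path and N4-C6 at 1.44 Å.

How far have the bonds come at the saddle point? The charges are IAO charges and the bond orders are of Wiberg's kind, in the IAO basis, at B3LYP-D3(BJ)/def2-SVP. The new contacts carry a bond order of 0.34 for C2-C1 at the transition state and a bond order of 0.21 for N4-C6. The bonds of the two starting molecules stand at a bond order of 1.24 for C2-N5, a bond order of 2.49 for C1-C6 and a bond order of 2.32 for N4-N5. Charge moves between the molecules as well: partner A has given up 0.15 e of charge at the transition state, and partner B has taken up 0.15 e of charge at the transition state. In terms of progress, C2-C1 stands at 33% of its change in bond order at the transition state, and N4-C6 stands at 19% of its change in bond order. The two forming bonds have made 26% of their change in bond order on average, with a synchronicity of 0.73 at the transition state. The path runs in one stage, and along the path N4-C6 lags behind C2-C1. The blind forecast that the transition state would be early holds: this is an early transition state.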